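Bonds to make and break in `C[Se@:9](=[O:8])[CH2:4][CH:3]1CCCC1>>C[Se:9][OH:8].C1CC[C:3](=[CH2:4])C1`: H3-O8 has to form, while H3-C3 and C4-Se9 have to break. As drawn, from left to right, this step is a selenoxide syn elimination.

Note to self, start with the reactant. It is `C[Se@:9](=[O:8])[CH2:4][CH:3]1CCCC1`, one neutral molecule with no formal charges as drawn. Se9 carries three groups: a methyl group, O8 on a double bond, and the methylene carbon C4. The drawing also gives Se9 a stereo mark. C4 links Se9 to C3. C3 is a member of a saturated five-membered carbocycle and bears H3, its one hydrogen. The four other ring carbons are plain methylene groups, with no substituent on any of them. Read along the connectivity, the reacting atoms make an open chain: O8, Se9, C4, C3, H3, with the oxygen at one end and the hydrogen at the other. The methyl group on Se9 and the four other ring carbons sit outside that chain, and none of their bonds is on the list of changes.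

Two changes of bond order go with the bonds named above: C3-C4 rises to a double bond, and Se9-O8 drops to a single bond. At the saddle point the reacting atoms form a ring of five atoms: O8, H3, C3, C4 and Se9.

One molecule becomes two. In `C[Se:9][OH:8]`, Se9 now bears a hydroxyl group made of O8 and the former H3, beside its methyl group. In `[CH2:4]=[C:3]1CCCC1`, the ring carbon C3 now bears a double bond to a terminal methylene, C4.

Both barriers are electronic energies in the gas phase, counted from the reactant at its lowest located minimum, on geometries from B3LYP-D3(BJ)/def2-SVP. This step's barrier reads 18.4 kcal/mol at B3LYP/def2-SVP and 18.8 kcal/mol at B3LYP-D3(BJ)/def2-SVP, a move by +0.4 kcal/mol. Of its class 35 steps are computed alike: for them that move has a median of +0.6 kcal/mol, and eight of ten lie between -0.1 kcal/mol and +0.9 kcal/mol: this step lies inside that span. Add the class's median to a barrier at B3LYP/def2-SVP: in eight of ten or more of these steps the sum lay within 0.7 kcal/mol of the barrier at B3LYP-D3(BJ)/def2-SVP; on a next step of the class allow for as much. For this step too the sum came within the allowance: 19.0 kcal/mol, 0.2 kcal/mol from its barrier at B3LYP-D3(BJ)/def2-SVP; without the median added the miss is 0.4 kcal/mol; this step is one of the 35 steps counted. This step's barrier is better taken from ωB97M-V/def2-TZVP, which on the same geometries gives 26.6 kcal/mol.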